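`CCC/[C:4]([CH:8]=[C:5](C)[CH3:1])=[N:6]\C>>CCC/[C:4](=[CH:8]/[C:5](C)=[CH2:1])[NH:6]C`

`COC/[C:4](=[N:6]\C)[CH:8]=[C:5](C)[CH3:1]>>COC/[C:4]([NH:6]C)=[CH:8]/[C:5](C)=[CH2:1]`

The two reactions shown share their class: either one, taken from left to right as drawn, is a [1,5] sigmatropic shift of hydrogen from a methyl group, cis to the imine carbon and facing the lone pair of nitrogen, to the nitrogen of a 1-azadiene, giving a dienamine.

The single change between the two structures is the group on C4: a propyl group in the propyl member, a methoxymethyl group in the methoxymethyl member, where a methylene carbon joins the ether oxygen to C4. The left-hand side of each reaction is an azadiene, `CCC/[C:4]([CH:8]=[C:5](C)[CH3:1])=[N:6]\C` in the propyl member and `C/[N:6]=[C:4](/[CH:8]=[C:5](C)[CH3:1])COC` in the methoxymethyl member. In it, C4 is doubly bonded to N6 and singly bonded to C8, C8 is doubly bonded to C5, and H1 sits on C1, one of the two methyl carbons on C5. The right-hand side is a dienamine, `[CH2:1]=[C:5](C)/[CH:8]=[C:4](/CCC)[NH:6]C` in the propyl member and `[CH2:1]=[C:5](C)/[CH:8]=[C:4](/COC)[NH:6]C` in the methoxymethyl member. The bond changes are the same in both reactions. H1-N6 forms and H1-C1 breaks. C1-C5 rises to a double bond, and C8-C4 rises to a double bond. C5-C8 drops to a single bond, and C4-N6 drops to a single bond. The varied group therefore stands directly on an atom whose bonds change. On the left-hand side, that atom is the imine carbon; on the right-hand side, it is the carbon bearing N6 and doubly bonded to C8.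

Both reaction energies are defined alike: the difference between the reactant and the product, each at its lowest located minimum, with the left-hand side subtracted; reactants and products keep the structures optimised at B3LYP-D3(BJ)/def2-SVP, at whichever level their energy is computed; what is compared throughout is the electronic reaction energy in the gas phase; which member has the lower, that is the more negative, reaction energy is said only for differences above 1.0 kcal/mol.

The reaction energies at B3LYP-D3(BJ)/def2-SVP are 1.9 kcal/mol (the propyl member) and -0.5 kcal/mol (the methoxymethyl member): a difference of 2.4 kcal/mol, and the methoxymethyl member lies lower.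

Taken at B3LYP-D3(BJ)/def2-TZVP, the reaction energy is 2.1 kcal/mol in the propyl member's case and -0.4 kcal/mol in the methoxymethyl member's; the methoxymethyl member's reaction energy is the lower of the two, by 2.5 kcal/mol.

Run the methoxymethyl member's reaction forwards and the propyl member's backwards, on paper: the energy of that exchange is the methoxymethyl member's reaction energy less the propyl member's.

The shifts from B3LYP-D3(BJ)/def2-SVP to B3LYP-D3(BJ)/def2-TZVP are +0.2 kcal/mol (the propyl member) and +0.1 kcal/mol (the methoxymethyl member); the difference reads -2.4 kcal/mol at B3LYP-D3(BJ)/def2-SVP and -2.5 kcal/mol at B3LYP-D3(BJ)/def2-TZVP and so changes by 0.1 kcal/mol.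

From 134 reactions of this class 161 pairs were formed and counted: signs aside, the median is 0.4 kcal/mol for a reaction energy's shift and 0.4 kcal/mol for a difference's change, and 1.1 kcal/mol bounds the change in eight pairs out of ten; a lower member is named at B3LYP-D3(BJ)/def2-SVP in 106 pairs; at B3LYP-D3(BJ)/def2-TZVP that member stays lower in 95, gives way in none, and the call is too close in 11; this pair is one of the pairs counted for the class.

Given a further pair from this class, estimate the difference at B3LYP-D3(BJ)/def2-TZVP by the one at B3LYP-D3(BJ)/def2-SVP; eight times out of ten the two lie within 1.1 kcal/mol; the ranking is kept in 95 of 106 ranked pairs; single reaction energies are shifted no more than differences in this class: 0.4 kcal/mol against 0.4 kcal/mol in the median; agreement between the two settings is counted; the accuracy of either level is a separate matter.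

The rule, applied to this pair, misses by 0.1 kcal/mol, within the 1.1 kcal/mol allowed; and the methoxymethyl member keeps the lower reaction energy from B3LYP-D3(BJ)/def2-SVP to B3LYP-D3(BJ)/def2-TZVP.

How often such an estimate holds was counted on some computed cases of the class; for further cases it may hold less often.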